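A: How high is the barrier of this step, and how far does the number differ from one level of theory to the next?

B: Let us begin with the drawing: `Cl[C:7]([CH:6]=[CH2:5])=[CH2:9].CO/[CH:4]=[CH:3]/C#N>>CO[C@H:4]1[CH2:5][CH:6]=[C:7](Cl)[CH2:9][C@@H:3]1C#N`. In the first molecule, C7 carries the chlorine and is bonded to the methylene end C9 and to C6; C6 in turn is bonded to the methylene end C5. In the second molecule, C4 carries the methoxy group and C3 carries the cyano group. The product is a ring of six carbons. C5-C4 and C9-C3 are the two new bonds; C6-C7 rises to a double bond, while C5-C6, C7-C9 and C4-C3 each drops to a single bond. As drawn, from left to right, this step is a Diels-Alder reaction.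

The saddle point and the minima on both sides were optimised at B3LYP-D3(BJ)/def2-SVP; every other level here is a single point on those geometries. At the saddle point the reacting atoms form a ring of six atoms, and its shape is endo, with the cyano group as the reference group. How high is the barrier at the geometry's own level? What do the other levels give, and how far does each stand from that number?

Before any energy, the convention: unless the sentence names something else, read every energy as electronic energy at B3LYP-D3(BJ)/def2-SVP in the gas phase and every barrier as measured from the separated molecules. The calculation gives a barrier of 20.2 kcal/mol in electronic energy above the separated molecules at B3LYP-D3(BJ)/def2-SVP in the gas phase.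

Now take the other levels in turn, beginning with the two that share a basis set. The first single point comes out as a barrier of 29.2 kcal/mol in electronic energy above the separated molecules at B3LYP/6-31G(d)//B3LYP-D3(BJ)/def2-SVP in the gas phase. The second carries a barrier of 22.3 kcal/mol in electronic energy above the separated molecules at M06-2X/6-31G(d)//B3LYP-D3(BJ)/def2-SVP in the gas phase. The remaining level, with a basis set of its own, has a barrier of 25.7 kcal/mol in electronic energy above the separated molecules at ωB97X-D/6-311+G(d,p)//B3LYP-D3(BJ)/def2-SVP in the gas phase.

Now the two ends of the step, in the same order. The geometry's own level assigns it a -39.0 kcal/mol reaction energy in electronic energy between the separate, relaxed molecules of the two sides at B3LYP-D3(BJ)/def2-SVP in the gas phase. The first single point returns a -31.6 kcal/mol reaction energy in electronic energy between the separate, relaxed molecules of the two sides at B3LYP/6-31G(d)//B3LYP-D3(BJ)/def2-SVP in the gas phase. The second returns a -45.6 kcal/mol reaction energy in electronic energy between the separate, relaxed molecules of the two sides at M06-2X/6-31G(d)//B3LYP-D3(BJ)/def2-SVP in the gas phase. The remaining one returns a -42.5 kcal/mol reaction energy in electronic energy between the separate, relaxed molecules of the two sides at ωB97X-D/6-311+G(d,p)//B3LYP-D3(BJ)/def2-SVP in the gas phase.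

Back to the barrier, with each single point set against the geometry's own level. For the first of them, in electronic energy in the gas phase, the change from B3LYP-D3(BJ)/def2-SVP to B3LYP/6-31G(d)//B3LYP-D3(BJ)/def2-SVP raises the barrier, counted from the separated molecules, by 9.0 kcal/mol. For the second, in electronic energy in the gas phase, the change from B3LYP-D3(BJ)/def2-SVP to M06-2X/6-31G(d)//B3LYP-D3(BJ)/def2-SVP raises the barrier, counted from the separated molecules, by 2.1 kcal/mol. And for the remaining one, in electronic energy in the gas phase, the change from B3LYP-D3(BJ)/def2-SVP to ωB97X-D/6-311+G(d,p)//B3LYP-D3(BJ)/def2-SVP raises the barrier, counted from the separated molecules, by 5.5 kcal/mol.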